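In `C[Si](C)(C)O/[C:6](=[CH:9]/[CH:5]=[CH2:8])[CH:4]=[CH2:7]>>C[Si](C)(C)O[C:6]1=[CH:4][CH2:7][CH2:8][CH:5]=[CH:9]1` the trimethylsilyloxy group sits on C6, bound through its oxygen, and C6 is itself a reacting atom. Two carbons stand next to C6: C9, held by a double bond, and C4, held by a single bond. C4 and C7 form a vinyl group on C6, with C7 as its methylene end. C9 bears one hydrogen and a second vinyl group, made up of C5 and C8, with C8 as its methylene end. The silicon, its three methyl groups and the oxygen carry no labels of their own in the change that matters here.

What does this carbon chain amount to? Read along it, the six carbons run C7, C4, C6, C9, C5, C8, and double and single bonds alternate, so the reactant is a conjugated triene. The double bond between C6 and C9 is the central one. As drawn, C4 and C5 stand on the same side of that central double bond, so the two vinyl groups share one side of it.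

Which new bond joins the chain? The two methylene ends are the partners: C8-C7 forms. The chain closes on itself, and the product holds a six-membered ring, running C6, C4, C7, C8, C5, C9 and back to C6.

What becomes of the three double bonds? C4-C7 drops to a single bond. C8-C5 drops to a single bond. C9-C6 drops to a single bond. C6-C4 rises to a double bond, and C5-C9 rises to a double bond. No carbon-hydrogen bond breaks, and the oxygen stays on C6.

What does the product look like? C7 and C8 are now neighbouring methylene groups in the ring. The two ring double bonds are linked by the single bond between C6 and C9, so the product is a conjugated cyclohexadiene. The trimethylsilyloxy group sits on C6, a double-bonded ring carbon.

How high is the barrier of this ring closure?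

No structure was relaxed in a solvent: each number there rests on single points at the gas-phase geometries and is set against the gas phase; energies are electronic, at B3LYP-D3(BJ)/def2-SVP, the barrier counted from the minimum at the reactant end of the path; 0.5 kcal/mol or less counts as about the same. The calculation gives the ring closure a barrier of 19.1 kcal/mol in the gas phase. Acetonitrile leaves the barrier unchanged to the tenth of a kcal/mol in the conductor-like model and lowers it by 0.4 kcal/mol in SMD: both count as about the same as in the gas phase. Toluene leaves the barrier unchanged to the tenth of a kcal/mol in the conductor-like model and lowers it by 0.3 kcal/mol in SMD: both count as about the same as in the gas phase. Between the two solvents in the conductor-like model the barrier differs by 0.0 kcal/mol, which counts as about the same.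

The charges are IAO charges. The labelled atoms are the carbons of the chain, C4 through C9 as drawn: C8-C7 forms, C5-C9 and C6-C4 rise to double bonds, and C8-C5, C9-C6 and C4-C7 drop to single bonds. The labelled atoms bear about as much charge, whatever its sign, at the transition state as at the reactant end of the path. Of every 100 steps computed alike whose labelled atoms bear about as much charge, signs aside, at the transition state, acetonitrile in the conductor-like model lowers the barrier in 48, leaves it about the same in 35 and raises it in 17: this step is one of the 35 with about the same barrier; in SMD acetonitrile leaves this step's barrier about the same.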